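`C[C@H](Cl)[CH:1]=[O+:5][BH3-:3]`

The bonds to be made and broken here, H3-C1 and B3-H3, stand in the reaction as drawn: `C[C@H](Cl)[CH:1]=[O+:5][BH3-:3]>>C[C@H](Cl)[CH2:1][O:5][BH2:3]`. As drawn, from left to right, this step is a hydride shift from boron to carbon in the Lewis adduct of a borane and a carbonyl compound. On the reactant side, `[BH3-:3][O+:5]=[CH:1][C@H](C)Cl` is an aldehyde bound through its oxygen O5 to a borane. B3 carries three hydrogens, H3 among them, and a formal negative charge; O5 carries a formal positive charge and a double bond to C1. C1 holds one hydrogen and a carbon that bears a chlorine atom, a methyl group and a hydrogen. On the product side, `[BH2:3][O:5][CH2:1][C@H](C)Cl` is a neutral molecule in which a chain runs from that carbon through C1 and O5 to B3. H3-C1 is the new bond and B3-H3 is gone: H3 passes from B3 to C1. C1 now holds two hydrogens and B3 holds two. C1-O5 drops to a single bond. Both levels are run on one set of geometries, from B3LYP-D3(BJ)/def2-SVP; each reaction energy is taken between the reactant and the product, each at its lowest located minimum; all energies are electronic energies in the gas phase. The reaction energy of this step is -42.2 kcal/mol at B3LYP-D3(BJ)/def2-SVP, -40.9 kcal/mol at B3LYP-D3(BJ)/def2-TZVP; that is a shift of +1.3 kcal/mol. Among the 253 steps counted for this class, the median shift is +1.1 kcal/mol, with eight of ten between +0.3 kcal/mol and +1.5 kcal/mol; this step, one of those counted, lies inside that span. With a further step of this class in hand, the estimate of the reaction energy at B3LYP-D3(BJ)/def2-TZVP is the value at B3LYP-D3(BJ)/def2-SVP plus 1.1 kcal/mol, with a margin of 0.8 kcal/mol (how far that span reaches from its median); it is the shift's spread that the margin measures: how near either level comes to the true value is another matter. Worked on this step, -42.2 kcal/mol plus 1.1 kcal/mol makes -41.1 kcal/mol, against -40.9 kcal/mol at B3LYP-D3(BJ)/def2-TZVP, 0.2 kcal/mol away, inside the margin.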